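`Fc1cc(F)cc(/[CH:2]=[CH:1]\[CH2:9][N:3]=[N+:6]=[N-:5])c1`

The two bonds on the board are N5-C2 and N3-C9, and the step as drawn is `Fc1cc(F)cc(/[CH:2]=[CH:1]\[CH2:9][N:3]=[N+:6]=[N-:5])c1>>Fc1cc(F)cc([C@H:2]([N:5]=[N+:6]=[N-:3])[CH:1]=[CH2:9])c1`. N5-C2 forms between the terminal nitrogen of the azide and C2, the carbon that carries the difluorophenyl ring. N3-C9 breaks, and that frees the azide from the methylene end of the chain. In the carbon chain, C9-C1 rises to a double bond and C1-C2 drops to a single bond. N6 stays in the middle of the azide, while N5 becomes the nitrogen attached to carbon and N3 becomes the terminal one. The step drawn here, read from left to right, is a [3,3]-sigmatropic shift of an allylic azide (Winstein rearrangement).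

Now we put our questions. How high is the saddle point between these two structures? Does that height move when we change the kind of energy we quote? From which minimum do we count it? And where does the step end up relative to where it began?

We fix our convention now: unless something else is named, barriers are counted from the reactant at its lowest located minimum and given in electronic energy, in the gas phase, at ωB97M-V/def2-TZVP//B3LYP-D3(BJ)/def2-SVP. On that footing, the calculation gives a 28.5 kcal/mol barrier at ωB97M-V/def2-TZVP//B3LYP-D3(BJ)/def2-SVP in the gas phase, in electronic energy, above the reactant at its lowest located minimum. That is our reference, and we go through the other kinds of energy one at a time.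

Zero-point energy is the next kind on the board, and with it we find a 26.9 kcal/mol barrier at ωB97M-V/def2-TZVP//B3LYP-D3(BJ)/def2-SVP in the gas phase, in electronic energy with zero-point energy, above the reactant at its lowest located minimum. Enthalpy comes after that, and here the computed climb is a 26.6 kcal/mol barrier at ωB97M-V/def2-TZVP//B3LYP-D3(BJ)/def2-SVP in the gas phase, in enthalpy, above the reactant at its lowest located minimum. Then we turn to free energy, where we have a 28.1 kcal/mol barrier at ωB97M-V/def2-TZVP//B3LYP-D3(BJ)/def2-SVP in the gas phase, in free energy (harmonic, 1 atm), above the reactant at its lowest located minimum.

The treatment of low modes after Grimme takes the entropy of each vibration as lying between that of a harmonic oscillator and that of a free rotor, the softer the vibration the closer to the rotor, while zero-point energy and enthalpy stay harmonic. With that treatment of the low modes we have a 27.6 kcal/mol barrier at ωB97M-V/def2-TZVP//B3LYP-D3(BJ)/def2-SVP in the gas phase, in free energy (low modes after Grimme, 1 atm), above the reactant at its lowest located minimum.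

Now the standard state. For the harmonic treatment, the calculation has a 28.1 kcal/mol barrier at ωB97M-V/def2-TZVP//B3LYP-D3(BJ)/def2-SVP in the gas phase, in free energy (harmonic, 1 M), above the reactant at its lowest located minimum. For the low modes after Grimme, it has a 27.6 kcal/mol barrier at ωB97M-V/def2-TZVP//B3LYP-D3(BJ)/def2-SVP in the gas phase, in free energy (low modes after Grimme, 1 M), above the reactant at its lowest located minimum.

That leaves the zero of the count. Everything so far shares the zero that we fixed at the outset. The path itself starts at a minimum of its own, and from that minimum we get a 28.6 kcal/mol barrier at ωB97M-V/def2-TZVP//B3LYP-D3(BJ)/def2-SVP in the gas phase, in electronic energy, above the minimum at the reactant end of the path.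

Where does the step lead? We note a reaction energy of 3.2 kcal/mol at B3LYP-D3(BJ)/def2-SVP in the gas phase, in electronic energy, between the minima at the two ends of the path. We also note a reaction energy of 1.7 kcal/mol at ωB97M-V/def2-TZVP//B3LYP-D3(BJ)/def2-SVP in the gas phase, in electronic energy, between the minima at the two ends of the path.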